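The question is what barrier this step has in two kinds of calculation, where it stands among the steps of its class, and what carries over to a next step of that class. In the reactant `C=[C:9](O)[O:6]/[N:5]=C\N`, C9 bears a methylene group through a double bond, a hydroxyl group and a single bond to O6, and next to O6 stands N5, double-bonded to a carbon that carries an amino group; the product is `C=[C:9](O)/[N+:5](=C/N)[O-:6]`. A class here gathers steps in which the same bonds change; in this step a carbon-nitrogen bond forms and a carbon-oxygen bond breaks; its fellow members are steps that start from one molecule, from two public data sets, recomputed here. Of a structure only the changing bonds, and which of them have an atom in common, decide on membership; 10 non-hydrogen atoms is the largest member's size. The reactant is an open chain of seven non-hydrogen atoms with no formal charge, and no ring is drawn on either side. The reacting atoms are three in a row: O6 stands between C9 and N5, with one single bond to each. In the step, C9-O6 breaks and C9-N5 forms. New in the product is the bond from N5 to C9. N5 now bears three neighbours, C9, O6 and the carbon of its double bond, and a formal positive charge. O6 is bound to N5 alone and bears a formal negative charge, and C9 now bears nitrogen in place of oxygen. Barriers from the minimum at the reactant end of the path, in electronic energy, in the gas phase, on geometries optimised at B3LYP-D3(BJ)/def2-SVP. -0.4 kcal/mol: by so much this step's barrier moves from B3LYP/def2-SVP, 66.7 kcal/mol, to B3LYP-D3(BJ)/def2-SVP, 66.3 kcal/mol. Eight of ten of the 120 steps of its class computed alike show a move between -1.8 kcal/mol and -0.2 kcal/mol, with a median of -0.8 kcal/mol: this step lies inside that span. A median move of -0.8 kcal/mol is less than the scatter around it: the allowance counts for more than the median; what carries over to a next step computed alike is the barrier at B3LYP/def2-SVP plus the class's median, with an allowance of 1.0 kcal/mol, as an estimate of the barrier at B3LYP-D3(BJ)/def2-SVP: in the class itself that held for eight of ten or more of the steps. This step's own barriers, 66.7 kcal/mol at B3LYP/def2-SVP and 66.3 kcal/mol at B3LYP-D3(BJ)/def2-SVP, differ by 0.4 kcal/mol; the class's median added gives a sum of 65.9 kcal/mol, 0.4 kcal/mol away: within the allowance. The 120 steps counted include this step.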